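At the reactant end of the path, before any bond has started to change, the two partners are still separate molecules lying in one complex. The reaction as drawn is `[Cl:3][C:2][Cl:9].FC[C:5]#[CH:8]>>FC[C:5]1=[CH:8][C@:2]1([Cl:3])[Cl:9]`.

The step drawn here, read from left to right, is an addition of a singlet carbene to an alkyne (a cyclopropene forms).

What is the carbene partner? It is `[Cl:3][C:2][Cl:9]`, a lone carbon, C2, that bears two chlorine atoms, Cl3 and Cl9. These two atoms are its only substituents. C2 carries no hydrogen, and as drawn it has two bonds.

What is the alkyne partner? It is `FC[C:5]#[CH:8]`, a chain of three carbon atoms with the triple bond C8-C5 at one end. C8 is the terminal carbon and bears one hydrogen. C5 is the inner carbon and bears a fluoromethyl group. The fluorine stands on the methylene carbon of that group, next to C5, and on neither of the two alkyne carbons.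

Which bonds form? Two do, C2-C8 and C2-C5. Both run from the carbene carbon to the alkyne carbons, one to each end of the triple bond. C2 is thus the shared atom of the two new bonds, and C8 and C5 each take one of them.

Which bonds break? As drawn, none does. Every atom of the two partners is still present in the one product molecule, and nothing leaves.

What becomes of the triple bond? C8-C5 is drawn as a triple bond in the alkyne and as a double bond in the product. It stays in place as a link between the same two carbon atoms.

What does the product look like? It is `FC[C:5]1=[CH:8][C@:2]1([Cl:3])[Cl:9]`. This molecule holds a ring of three carbon atoms, and one side of that ring is a double bond. The ring consists of C2, C5 and C8.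

What stands on each of these atoms at the product end? C2 now has four bonds: one each to C5 and C8, and one each to Cl3 and Cl9. C8 keeps its hydrogen, and C5 keeps its fluoromethyl group.

Energies are electronic, at B3LYP-D3(BJ)/def2-SVP in the gas phase, counted from the complex of the two partners; how far a bond has come means the share made of its change in Wiberg bond order between the path's two ends.

The step has a barrier of 2.9 kcal/mol and a reaction energy of -67.3 kcal/mol.

The saddle point has C2-C8 at 2.66 Å (bond order 0.26) and C2-C5 at 2.12 Å (bond order 0.30).

The 45 steps of its class, computed alike, have a median of 26% for how far the two forming bonds have come at the saddle point, and eight of ten lie between 18% and 31%; here it is 26% on the mean: this step lies inside that span.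

Cut in two at their median reaction energy, -66.8 kcal/mol, these steps part so: the more downhill half has its saddle points at a median of 26%, the other half at 24%: in this class the two halves do not part clearly; this step is of the more downhill half.

Beside two other classes computed alike, from the most downhill on, each with its median reaction energy and the median of how far the bonds have come at its saddle points: this step's class, 45 steps: -66.8 kcal/mol, 26%; a propargyl Claisen-type [3,3]-sigmatropic rearrangement to an allene, 120 steps: -24.9 kcal/mol, 38%; a retro-Diels-Alder loss of an alkyne from a 7-oxanorbornadiene to a furan, 90 steps: +11.2 kcal/mol, 60%.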